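In `C[N+:9]([B-:3](F)(F)[CH2:6][C:8](c1ccccc1)=[CH2:2])=[CH2:1]>>C[N:9]([B:3](F)F)[CH2:1][CH2:2][C:8](c1ccccc1)=[CH2:6]` you have to make C2-C1 and break C6-B3. As drawn, from left to right, this step is a transfer of the allyl group from boron to the imine carbon within the adduct of an allylborane with an imine, over a ring of six, giving an aminoborane. What is the reactant? It is one neutral molecule carrying two formal charges: B3 is negative and N9 is positive, and these two atoms are bonded to each other. B3 also bears two fluorines and the methylene carbon C6. N9 also bears a methyl group and stands in a double bond to the methylene carbon C1. From C6 the chain goes on to C8, which bears a phenyl group and a double bond to the methylene end C2. What happens at each end of the new bond? C1 gives up its double bond to N9: N9-C1 drops to a single bond. C2 gives up its double bond to C8: C2-C8 drops to a single bond, and C8-C6 rises to a double bond. And the product? Both formal charges are gone. B3 has three partners, two fluorines and N9, and N9 has three as well: the methyl group, B3 and C1. C1 and C2 are two methylene carbons in a chain from N9 to C8, and C8 bears the phenyl group and a double bond to the methylene end C6. What shape do the reacting atoms take at the saddle point? Their ring of six is a boat. As its zero a barrier has the reactant at its lowest located minimum; every barrier here is an electronic energy at B3LYP-D3(BJ)/def2-SVP; the geometries are those optimised in the gas phase, and a solvent model enters by single-point energies on them. The barrier of this step is 12.0 kcal/mol in the gas phase, 13.6 kcal/mol in a conductor-like polarizable continuum model of toluene, a shift of +1.6 kcal/mol with the change of medium. Taking the 81 counted steps of the class together, the barrier shifts by a median of +1.2 kcal/mol, in eight of ten steps by +0.5 kcal/mol to +1.8 kcal/mol; this step, itself counted, lies within that span. Turning to a further step of this class, to get the barrier in the conductor-like model of toluene, add 1.2 kcal/mol to the one in the gas phase, plus or minus 0.7 kcal/mol, the span's greatest distance from the median; what the margin covers is the shift's spread among the counted steps, not a model's error; at 0.7 kcal/mol the margin is over half of the median's 1.2 kcal/mol: the rule says which way the barrier shifts rather than how far. Worked through for this step, 12.0 kcal/mol plus 1.2 kcal/mol equals 13.2 kcal/mol, and the calculation in the conductor-like model of toluene has 13.6 kcal/mol, and that leaves 0.4 kcal/mol, inside the margin; with nothing added the gap would be 1.6 kcal/mol.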